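What the forecaster could see were the drawn structures of the two reactants and of the product, the bonds that change, and the method to be used; what it could not see was any number from the calculation. The reaction is `C/[CH:2]=[CH:3]\[CH:7]=[CH2:8].O=C[CH:4]=[CH2:5]>>C[C@H:2]1[CH:3]=[CH:7][CH2:8][CH2:5][C@H:4]1C=O`, and partner A is `[CH2:8]=[CH:7]/[CH:3]=[CH:2]\C`, which bears C2, C3, C7 and C8, and partner B is `[CH2:5]=[CH:4]C=O`, which bears C4 and C5. As drawn, two bonds form: C8-C5 is a new bond from the unsubstituted end of the four-carbon chain, and C2-C4 is a new bond between the carbon that bears the methyl group and the carbon that bears the aldehyde group. The product `C[C@H]1C=CCC[C@H]1C=O` holds a six-membered ring.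

The forecaster reasoned that C8 and C5 would be the better electronic pairing of the two contacts. It expected the bond between them to be the more developed one at the saddle point, at a distance usual for such a bond. The forecaster thought that the other contact joins two substituted carbons with a weaker electronic pairing, so it should remain noticeably longer. For the barrier, the forecaster argued that the aldehyde group should help the addition. It also reasoned that the methyl group would be pushed toward the hydrogen on C8 when the chain takes up its reactive form, and that this penalty should make the climb greater than for a simple diene. Finally, the forecaster judged that the heat released would be large and bond formation only partial, so the saddle point should come early.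

The geometry comes first. At the saddle point the reacting atoms form a ring of six atoms, in the exo arrangement with the aldehyde carbonyl group s-cis to the C4-C5 double bond, and the optimised structure has C8-C5 measuring 2.00 Å at the transition state. For this contact, the forecast of 2.12 Å for C8-C5 was 0.12 Å too long, which counts as a hit. The second contact is found as C2-C4 measuring 2.74 Å. The forecast of 2.50 Å for C2-C4 was 0.24 Å too short. At the far end of the path the calculation leaves C8-C5 measuring 1.53 Å at the product end of the path and C2-C4 measuring 1.55 Å. The motion across the saddle point is described by a single imaginary frequency of 488i cm-1, and of the stretching of the two forming bonds in the imaginary mode, C8-C5 makes up 86%.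

The energies need a convention: unless something else is named, an energy here is an electronic energy at ωB97M-V/def2-TZVP on geometries from B3LYP-D3(BJ)/def2-SVP in the gas phase, and a barrier is counted from the separated molecules. A decomposition is available at the level of the geometry, where the 21.2 kcal/mol of electronic energy to distort partner A, the 12.2 kcal/mol of electronic energy to distort partner B and the electronic interaction energy of -18.9 kcal/mol between them add up to the barrier of 14.5 kcal/mol in electronic energy above the separated molecules at B3LYP-D3(BJ)/def2-SVP in the gas phase. Between the two partners, the electronic distortion energy of partner B at B3LYP-D3(BJ)/def2-SVP in the gas phase, 12.2 kcal/mol, is smaller than that of partner A, 21.2 kcal/mol. On the orbital side, the gap from the HOMO of partner B to the LUMO of partner A at B3LYP-D3(BJ)/def2-SVP, 6.4 eV, is larger than the gap from the HOMO of partner A to the LUMO of partner B at B3LYP-D3(BJ)/def2-SVP, 4.2 eV. The product side is reached with a reaction energy in electronic energy between the separate, relaxed molecules of the two sides at ωB97M-V/def2-TZVP//B3LYP-D3(BJ)/def2-SVP in the gas phase that comes to -44.1 kcal/mol. With the refined energies, the climb is a barrier in electronic energy above the separated molecules at ωB97M-V/def2-TZVP//B3LYP-D3(BJ)/def2-SVP in the gas phase that comes to 22.9 kcal/mol. On this quantity, the blind forecast of 23.0 kcal/mol for the barrier in electronic energy above the separated molecules at ωB97M-V/def2-TZVP//B3LYP-D3(BJ)/def2-SVP in the gas phase was 0.1 kcal/mol too high, which counts as a hit.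

There remains the question of how far the bonding has come at the saddle point. For what follows, charges are IAO charges and bond orders are Wiberg bond orders in the IAO basis, at B3LYP-D3(BJ)/def2-SVP. The analysis assigns a bond order of 0.51 for C8-C5 at the transition state and a bond order of 0.20 for C2-C4. Within the carbon framework it finds a bond order of 1.39 for C7-C3, a bond order of 1.40 for C8-C7 and a bond order of 1.53 for C3-C2. In terms of charge, partner A has given up 0.16 e of charge at the transition state. Expressed as progress, on average the two forming bonds stand at 35% of their change in bond order at the transition state. Regarding the position along the path, the blind forecast that the transition state would be early holds: the saddle point is early.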